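Question: for the step below, how high is the barrier, how long are the forming bonds at the transition state, and what does that transition state look like?

The forecaster had the drawn structures and the list of bonds that change. It could not see any energy, length, bond order or charge from the calculation. The reaction in front of it was `[N-:2]=[N+:6]=[O:7].C1CC[C:4](C2OCCO2)=[CH:3]C1>>C1CC[C@:4]2(C3OCCO3)[N:2]=[N:6][O:7][C@@H:3]2C1`.

The step drawn here, read from left to right, is a 1,3-dipolar cycloaddition of nitrous oxide to an alkene.

Partner A is `[N-:2]=[N+:6]=[O:7]`, which bears N2, N6 and O7, and partner B is `[CH:3]1=[C:4](C2OCCO2)CCCC1`, which bears C3 and C4. Partner A is a chain of three atoms, with N2 at one end, O7 at the other and N6 in the middle. In partner B, C4 carries a five-membered ring with two oxygens and C3 carries a hydrogen, and both alkene carbons stand in a six-membered carbon ring. Two bonds form, O7-C3 and N2-C4. C3-C4 drops to a single bond, and O7-N6 drops to a single bond. The product holds a new ring of five atoms: C3, C4, N2, N6 and O7.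

From these structures the forecaster reasoned that partner A is a reluctant reaction partner. It reasoned that partner A would have to bend strongly out of its linear form on the way to the transition state, and that this bending would cost a lot of energy. The forecaster thought that the groups around the double bond would do little to ease that cost, and that the substitution might even slow the step slightly. The forecaster reasoned that C4 should be the more shielded and more electron-poor carbon, and that N2 would therefore stay at the longer distance from it. It expected O7 to come closer to the open carbon C3. The forecaster judged that the step should release only a moderate amount of energy, and that partner A would already be bent at the saddle point. It concluded that the transition state would be central.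

Now to the calculation. Its transition state carries a single imaginary frequency of 431i cm-1. Along the path the bonds change in one stage. O7-C3 makes up 49% of the stretching of the two forming bonds in the imaginary mode, and N2-C4 makes up 51% of the stretching of the two forming bonds in the imaginary mode.

The optimised structure has O7-C3 measuring 2.08 Å at the transition state. The forecast of 2.10 Å for O7-C3 came out 0.02 Å too long, which counts as a hit. For the other new bond, the same structure has N2-C4 measuring 2.04 Å. The forecast of 2.25 Å for N2-C4 came out 0.21 Å too long. The closed ring then has O7-C3 measuring 1.45 Å at the product end of the path and N2-C4 measuring 1.49 Å.

The look of the transition state needs a measure beyond lengths. By bond order is meant the Wiberg bond order in the IAO basis, by charge the IAO charge, at B3LYP-D3(BJ)/def2-SVP. The new contacts show O7-C3 with a bond order of 0.33 at the transition state and N2-C4 with a bond order of 0.42. Within the two partners stand O7-N6 with a bond order of 1.38, C3-C4 with a bond order of 1.43 and N2-N6 with a bond order of 2.09. O7-C3 stands at 36% of its change in bond order, and N2-C4 stands at 44% of its change in bond order. The two forming bonds have made 40% of their change in bond order on average. As to its position on the path, the blind forecast that the transition state would be central holds: this is a central transition state.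

Between the partners, partner B has given up 0.18 e of charge at the transition state, and partner A has taken up 0.18 e of charge at the transition state. Among the frontier orbitals, the gap from the HOMO of partner B to the LUMO of partner A at B3LYP-D3(BJ)/def2-SVP, 6.0 eV, is smaller than the gap from the HOMO of partner A to the LUMO of partner B at B3LYP-D3(BJ)/def2-SVP, 9.8 eV.

That leaves the energy. For this part, what follows is electronic energy at ωB97M-V/def2-TZVP on geometries from B3LYP-D3(BJ)/def2-SVP in the gas phase, with each barrier counted from the separated molecules, wherever nothing else is named. Across the whole step there is a reaction energy of -13.6 kcal/mol between the separate, relaxed molecules of the two sides, in electronic energy at ωB97M-V/def2-TZVP//B3LYP-D3(BJ)/def2-SVP in the gas phase. On the cost of reaching the saddle point, the electronic distortion energy of partner A at B3LYP-D3(BJ)/def2-SVP in the gas phase, 35.4 kcal/mol, is larger than that of partner B, 12.0 kcal/mol. Against this cost stands an electronic interaction energy of -23.3 kcal/mol between the two distorted partners at the transition state at B3LYP-D3(BJ)/def2-SVP in the gas phase. The 35.4 kcal/mol of electronic energy to distort partner A, the 12.0 kcal/mol of electronic energy to distort partner B and the electronic interaction energy of -23.3 kcal/mol between them add up to the barrier of 24.1 kcal/mol in electronic energy above the separated molecules at B3LYP-D3(BJ)/def2-SVP in the gas phase. On the question of height, the step has a barrier that comes to 29.1 kcal/mol above the separated molecules, in electronic energy at ωB97M-V/def2-TZVP//B3LYP-D3(BJ)/def2-SVP in the gas phase. The blind forecast of 28.0 kcal/mol for the barrier in electronic energy above the separated molecules at ωB97M-V/def2-TZVP//B3LYP-D3(BJ)/def2-SVP in the gas phase came out 1.1 kcal/mol too low, which counts as a hit.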